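The diene `C[C:7]([CH:6]=[CH2:3])=[CH2:1]` carries a methyl group on C7, next to its terminal carbon C1, whereas the other terminal carbon, C3, bears hydrogens alone. In the carbonyl partner `Brc1ccc(C[CH:9]=[O:2])cc1`, the reacting carbon C9 is joined to a methylene group, and that methylene group carries the 4-bromophenyl ring. The whole step is drawn as `C[C:7]([CH:6]=[CH2:3])=[CH2:1].Brc1ccc(C[CH:9]=[O:2])cc1>>C[C:7]1=[CH:6][CH2:3][O:2][C@H:9](Cc2ccc(Br)cc2)[CH2:1]1`. Two bonds form, C1-C9 and C3-O2, and the reacting atoms form a ring of six atoms at the transition state. As drawn, C9-O2 drops to a single bond, C1-C7 and C6-C3 drop to single bonds, and C7-C6 rises to a double bond. The product `CC1=CCO[C@H](Cc2ccc(Br)cc2)C1` is thus a six-membered ring holding one oxygen atom.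

All four members share the diene and this set of bond changes. They part only in the carbonyl partner, at the methylene carbon attached to C9. The 4-fluorophenyl partner `O=CCc1ccc(F)cc1` resembles the first in form, with one halogen in the para position of a phenyl ring. The pentafluorophenyl partner `O=CCc1c(F)c(F)c(F)c(F)c1F` has fluorine at each of the five free ring positions. The fluoro partner `O=CCF` has no ring at all, and its fluorine stands directly on the methylene carbon. Grouped as drawn, three members place a phenyl ring on that carbon and one places a fluorine atom there. In all four, the varied group stands one carbon away from the reacting atoms.

What the drawings leave open is how high each barrier stands, and what else changes from member to member. For the energies, here the level is ωB97M-V/def2-TZVP//B3LYP-D3(BJ)/def2-SVP in the gas phase, energies are told in electronic energy and a barrier is measured from the separated molecules, save where something else is named. Each member's transition state is the exo one; the endo paths are not compared here. Take first the two partners with one halogen on the ring: the barrier in electronic energy above the separated molecules at ωB97M-V/def2-TZVP//B3LYP-D3(BJ)/def2-SVP in the gas phase for the 4-bromophenyl member, 23.6 kcal/mol, and that for the 4-fluorophenyl member, 24.2 kcal/mol, are about the same. The other two partners, the most different in structure, form the second pair: the barrier in electronic energy above the separated molecules at ωB97M-V/def2-TZVP//B3LYP-D3(BJ)/def2-SVP in the gas phase for the fluoro member, 23.1 kcal/mol, is lower than that for the pentafluorophenyl member, 25.8 kcal/mol. The four members span a range of 2.7 kcal/mol between the lowest and the highest value of the barrier in electronic energy above the separated molecules at ωB97M-V/def2-TZVP//B3LYP-D3(BJ)/def2-SVP in the gas phase in the series.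

Next, the transition states themselves. By bond order is meant the Wiberg bond order in the IAO basis, at B3LYP-D3(BJ)/def2-SVP. On that measure, which of the two new bonds has come further, and does the answer depend on the group at the methylene carbon? C1-C9 stands at 48% of its change in bond order at the transition state of the 4-bromophenyl member, while C3-O2 stands at 32% of its change in bond order. The optimised structure of that member has 2.02 Å for C1-C9 and 2.10 Å for C3-O2, and the transition state of the 4-bromophenyl member is central. The 4-fluorophenyl member comes with 2.03 Å for C1-C9 and 2.10 Å for C3-O2 at the transition state of the 4-fluorophenyl member, and the transition state of the 4-fluorophenyl member is central. In the fluoro member the distances are 2.02 Å for C1-C9 and 2.13 Å for C3-O2 at the transition state of the fluoro member. There, at the transition state of the fluoro member, C1-C9 is further along than C3-O2, and the transition state of the fluoro member is early. The pentafluorophenyl member shows 2.06 Å for C1-C9 and 2.09 Å for C3-O2 at the transition state of the pentafluorophenyl member, and the transition state of the pentafluorophenyl member is early.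

Now the reaction energies. The calculation gives a reaction energy for the 4-bromophenyl member of -29.5 kcal/mol in electronic energy between the separate, relaxed molecules of the two sides at ωB97M-V/def2-TZVP//B3LYP-D3(BJ)/def2-SVP in the gas phase. Beside it stands a reaction energy for the 4-fluorophenyl member of -29.0 kcal/mol in electronic energy between the separate, relaxed molecules of the two sides at ωB97M-V/def2-TZVP//B3LYP-D3(BJ)/def2-SVP in the gas phase. Of the two remaining partners, one brings a reaction energy for the fluoro member of -30.6 kcal/mol in electronic energy between the separate, relaxed molecules of the two sides at ωB97M-V/def2-TZVP//B3LYP-D3(BJ)/def2-SVP in the gas phase. The other brings a reaction energy for the pentafluorophenyl member of -28.2 kcal/mol in electronic energy between the separate, relaxed molecules of the two sides at ωB97M-V/def2-TZVP//B3LYP-D3(BJ)/def2-SVP in the gas phase. Does the reaction energy go along with the barrier here? Among the four members, in every pair that differs in both, the lower barrier in electronic energy above the separated molecules at ωB97M-V/def2-TZVP//B3LYP-D3(BJ)/def2-SVP in the gas phase goes with the lower reaction energy between the separate, relaxed molecules of the two sides; in one further pair the barrier differs though the reaction energy does not.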